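`CC[C:7]1=[CH:8][C@H:9](C)[O:2][C:6](=O)[CH2:4]1`

Start with the groups as drawn: an ethyl group sits on C7, a methyl group and a hydrogen on C9, and a single hydrogen on C8. C4 is a methylene between C6 and C7. C6 is the carbonyl carbon, holding its exocyclic oxygen and the ring oxygen O2.

The reactant is `CCC1=C[C@H](C)OC(=O)C1`, a six-membered cyclic ester with one double bond in the ring. With labels it is `CC[C:7]1=[CH:8][C@H:9](C)[O:2][C:6](=O)[CH2:4]1`. Going round the ring: C7, C8, C9, O2, C6, C4, and back to C7. The ring double bond joins C7 and C8. O2 links C6 to C9, and C9 is the stereogenic carbon of the reactant.

The whole change, as drawn, is `CC[C:7]1=[CH:8][C@H:9](C)[O:2][C:6](=O)[CH2:4]1>>CC[C:7](/[CH:8]=[CH:9]/C)=[CH2:4].O=[C:6]=[O:2]`. Two bonds break, C4-C6 and C9-O2, and the ring comes apart into two molecules. C4-C7 rises to a double bond. C8-C9 rises to a double bond. C7-C8 drops to a single bond. O2-C6 rises to a double bond. That makes six bonds changing in this one step.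

The products are the diene `[CH2:4]=[C:7](/[CH:8]=[CH:9]/C)CC` and carbon dioxide, `O=[C:6]=[O:2]`. The carbon dioxide holds C6, O2 and the former carbonyl oxygen. The four carbons C4, C7, C8 and C9 make up the diene chain. C4 is its methylene end. The ethyl group stays on C7, an inner carbon of the diene. The methyl group stays on C9, at the other end of the chain, and C9 keeps one hydrogen. C9 is no longer stereogenic; the stereo information now lies in the double bond between C8 and C9, drawn in the (E) form.

For this reaction's class there is a card, counted over 53 reactions that we computed ourselves; as drawn, each is a retro-hetero-Diels-Alder loss of carbon dioxide from a 3,6-dihydro-2-pyranone to a diene, and each has a path that joins its two ends; all of them are computed here along the path that forms the new stereogenic double bond in the (E) form, and start from a 3,6-dihydro-2-pyranone with groups at position 6 and on the double bond. Energies are electronic energies at ωB97M-V/def2-TZVP//B3LYP-D3(BJ)/def2-SVP in the gas phase; a barrier counts from the minimum at the reactant end of the path. On the card the middle eight tenths of the barriers run from 36.3 kcal/mol to 50.2 kcal/mol, around a median of 40.6 kcal/mol. The card's test on itself: each member is left out in turn and given the median of the others; the mean absolute error is 4.9 kcal/mol, and 21% of the estimates lie within two kcal/mol. Left out in its turn, this reaction is given 40.7 kcal/mol. Calculated, the barrier is 38.4 kcal/mol. Among the card's barriers this one lies inside the span that holds eight of ten. At 2.3 kcal/mol too high, the estimate's miss is smaller than the card's mean error of 4.9 kcal/mol. At the saddle point, C4-C6 measures 1.69 Å to 1.81 Å in eight of ten of the card's reactions, 1.74 Å by the card's estimate and 1.72 Å in the calculation; C9-O2 measures 2.20 Å to 2.26 Å in eight of ten of the card's reactions, 2.23 Å by the card's estimate and 2.25 Å in the calculation. The saddle point is central, judged by how far the bond changes have come.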